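The bonds to make and break, named by their atom labels, can be read from this reaction: `CO/[CH:8]=[CH:5]/C=O.C[C:7](=[O:1])[O:6][OH:3]>>CO[C@@H:8]1[C@@H:5](C=O)[O:3]1.C[C:7]([OH:1])=[O:6]`. As drawn, from left to right, this step is an epoxidation of an alkene by a peracid (the Prilezhaev reaction). The alkene `CO/[CH:8]=[CH:5]/C=O` has its double bond between C8 and C5. C8 carries a methoxy group and one hydrogen, C5 carries an aldehyde group and one hydrogen, and as drawn the methoxy and aldehyde groups lie on opposite sides of the double bond. The peracid `C[C:7](=[O:1])[O:6][OH:3]` is an acetyl group on a chain of two oxygens: C7 carries a methyl group, a double bond to O1 and a single bond to O6, and O6 is joined to O3, which carries H3. On the product side stand the epoxide `CO[C@H:8]1[O:3][C@@H:5]1C=O` and acetic acid `C[C:7](=[O:6])[OH:1]`. The epoxide is a three-membered ring of two carbons and one oxygen. O3 passes from O6 to the alkene carbons: O3-O6 breaks, and C8-O3 and C5-O3 form as new bonds. C8-C5 drops to a single bond. H3 passes from O3 to O1, so O3-H3 breaks and H3-O1 forms as a new bond. C7-O1 drops to a single bond, and O6-C7 rises to a double bond. The energies are electronic, in the gas phase; the two levels differ in how the energy is computed, not in the structures: the geometries are those of B3LYP-D3(BJ)/def2-SVP; each reaction energy is taken between the separate, relaxed molecules of the two sides. At B3LYP-D3(BJ)/def2-SVP this step's reaction energy is -40.1 kcal/mol; at B3LYP-D3(BJ)/def2-TZVP it is -37.7 kcal/mol; that is a shift of +2.4 kcal/mol. For this class (503 counted steps), the shift has a median of +2.8 kcal/mol, eight of ten from +2.3 kcal/mol to +3.4 kcal/mol; among those counted, this step lies inside that span. As to a further step of the class, the estimate of the reaction energy at B3LYP-D3(BJ)/def2-TZVP is the value at B3LYP-D3(BJ)/def2-SVP plus 2.8 kcal/mol, allowing 0.6 kcal/mol (how far that span reaches from its median); what the margin covers is the shift's spread among the counted steps, not the error of either level. Applied to this step, the rule turns -40.1 kcal/mol into -37.3 kcal/mol (plus 2.8 kcal/mol), against -37.7 kcal/mol at B3LYP-D3(BJ)/def2-TZVP; the two values lie 0.4 kcal/mol apart, inside the margin.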